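The methyl member: `C[C:2]1=[CH:6][C@@H:3](C)[S:8](=O)(=O)[CH2:5]1>>C[C:2](/[CH:6]=[CH:3]/C)=[CH2:5].O=[S:8]=O`. The trimethylsiloxy member: `C[Si](C)(C)O[C:2]1=[CH:6][C@@H:3](C)[S:8](=O)(=O)[CH2:5]1>>C[Si](C)(C)O[C:2](/[CH:6]=[CH:3]/C)=[CH2:5].O=[S:8]=O`. Taken from left to right as drawn, each of the two reactions is a cheletropic loss of sulfur dioxide from a 3-sulfolene to a diene.

The single change between the two structures is the group on C2: a methyl group in the methyl member, a trimethylsiloxy group in the trimethylsiloxy member. On the left-hand side of each reaction stands one molecule, a five-membered ring. Its ring atoms run C2, C6, C3, S8, C5, with a double bond between C2 and C6, two oxygens on S8 and a methyl group on C3. On the right-hand side stand two molecules: sulfur dioxide, which holds S8, and an open-chain diene with the carbon chain C5, C2, C6, C3. In both members C3-S8 breaks and C5-S8 breaks, so the ring is gone. C2-C5 rises to a double bond, C3-C6 rises to a double bond, and C6-C2 drops to a single bond. The changed group sits on C2 on both sides. That atom belongs to C2-C5 and C6-C2 and holds no bond to S8. C5, one of the two carbons bonded to S8 on the left, is its direct neighbour; C3, the other, is reached through C6.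

Structures are not part of the comparison: reactants and products are those of B3LYP-D3(BJ)/def2-SVP, and so are the harmonic frequencies; the reaction energies compared come from the single level B3LYP-D3(BJ)/def2-SVP, for the gas phase; lower means more negative or less positive, and a lower member is named only where the two differ by more than 1.0 kcal/mol; either member's reaction energy is a difference between the separate, relaxed molecules of the two sides: right-hand side less left-hand side; free energy is meant at 298.15 K, with each molecule as an ideal gas at 1 atm; two product molecules have more free motion than the one reactant had, and only the free energy counts that gain of entropy. In electronic energy the methyl member shows a reaction energy of 9.0 kcal/mol, the trimethylsiloxy member one of 8.6 kcal/mol, 0.4 kcal/mol from each other: no lower member is named. The reaction energies in free energy are -7.4 kcal/mol (the methyl member) and -9.3 kcal/mol (the trimethylsiloxy member); the difference comes to 1.9 kcal/mol, and the lower value belongs to the trimethylsiloxy member. Subtracting the methyl member's reaction energy from the trimethylsiloxy member's gives the energy of a formal exchange: the trimethylsiloxy member's reaction forwards, the methyl member's backwards. As the kind of energy changes, the methyl member's reaction energy shifts by -16.4 kcal/mol, the trimethylsiloxy member's by -17.9 kcal/mol; the difference between the two changes by 1.5 kcal/mol, from -0.4 kcal/mol to -1.9 kcal/mol. Within the class (406 counted pairs from 286 reactions), a reaction energy shifts by 16.4 kcal/mol in the median, a difference by 0.5 kcal/mol (sizes only); eight in ten differences change by 1.0 kcal/mol at most; ranking is possible in electronic energy for 299 pairs: in free energy the ranking comes out the same in 274, opposite in none, too close to call in 25; the pairs counted for the class include this pair. For one more pair from the class, no correction is applied: the difference in electronic energy is taken over in free energy, and eight times out of ten that misses by 1.0 kcal/mol or less; in 274 of the 299 ranked pairs the lower member stays the same; single reaction energies are shifted at least twice as much, 16.4 kcal/mol against 0.5 kcal/mol in the median; agreement between the two settings is counted; the accuracy of the harmonic treatment is a separate matter. The rule, applied to this pair, misses by 1.5 kcal/mol, outside the 1.0 kcal/mol allowed; in electronic energy no lower member can be named, while in free energy the trimethylsiloxy member lies lower.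

How often such an estimate holds was counted on some computed cases of the class; for further cases it may hold less often.

B3LYP-D3(BJ)/def2-SVP puts the electronic reaction energies too low: on the same geometries ωB97M-V/def2-TZVP gives +17.9 kcal/mol for the methyl member and +16.6 kcal/mol for the trimethylsiloxy member.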